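Start with the groups you can see on the reacting atoms in `c1ccc([N-:1][N+:3]#[CH:8])cc1.CN(C)[CH:2]=[CH2:6]>>CN(C)[C@@H:2]1[N:1](c2ccccc2)[N:3]=[CH:8][CH2:6]1`. N1 carries a phenyl group and the formal negative charge, and N3 next to it carries the formal positive charge. C8 bears only a hydrogen. On the other molecule, C2 bears a dimethylamino group, while C6 is a bare methylene end.

The step drawn here, read from left to right, is a 1,3-dipolar cycloaddition of a nitrile imine to an alkene.

Two bonds form, C8-C6 and N1-C2, and they close a five-membered ring. C6-C2 drops to a single bond, and N3-C8 drops from a triple to a double bond.

What would you expect from these groups? The forecaster reasoned that the dimethylamino group should push electron density onto C6. It reasoned that C8 should be the electrophilic end, and that N1 should be the nucleophilic one. The forecaster concluded that the filled orbital of the alkene and the empty orbital of its partner should interact strongly, and that the barrier should be low. It also argued that two new sigma bonds should replace two pi bonds, and it expected a strongly negative reaction energy.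

So how high is the climb? What follows is electronic energy at ωB97M-V/def2-TZVP on geometries from B3LYP-D3(BJ)/def2-SVP in the gas phase, with each barrier counted from the separated molecules, wherever nothing else is named. The calculation gives a 2.2 kcal/mol barrier at ωB97M-V/def2-TZVP//B3LYP-D3(BJ)/def2-SVP in the gas phase, in electronic energy, above the separated molecules. On the height of that climb, the blind forecast of 7.0 kcal/mol for the barrier in electronic energy above the separated molecules at ωB97M-V/def2-TZVP//B3LYP-D3(BJ)/def2-SVP in the gas phase lies 4.8 kcal/mol over the calculated value.

Now go from one kind of energy to the next. Zero-point energy is the vibrational energy that a molecule keeps even in its lowest state. Counting that term, you get a 3.0 kcal/mol barrier at ωB97M-V/def2-TZVP//B3LYP-D3(BJ)/def2-SVP in the gas phase, in electronic energy with zero-point energy, above the separated molecules. Next comes a 2.9 kcal/mol barrier at ωB97M-V/def2-TZVP//B3LYP-D3(BJ)/def2-SVP in the gas phase, in enthalpy, above the separated molecules.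

What about free energy? Here you meet a 14.5 kcal/mol barrier at ωB97M-V/def2-TZVP//B3LYP-D3(BJ)/def2-SVP in the gas phase, in free energy (harmonic, 1 atm), above the separated molecules. Take the low modes differently and you reach a 15.9 kcal/mol barrier at ωB97M-V/def2-TZVP//B3LYP-D3(BJ)/def2-SVP in the gas phase, in free energy (low modes after Grimme, 1 atm), above the separated molecules. Move the standard state and you have a 12.6 kcal/mol barrier at ωB97M-V/def2-TZVP//B3LYP-D3(BJ)/def2-SVP in the gas phase, in free energy (harmonic, 1 M), above the separated molecules. Its partner with the Grimme treatment is a 14.1 kcal/mol barrier at ωB97M-V/def2-TZVP//B3LYP-D3(BJ)/def2-SVP in the gas phase, in free energy (low modes after Grimme, 1 M), above the separated molecules.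

From where do you count? Up to here the count has started at the separated molecules. The two partners also form a complex at the reactant end of the path. From that minimum the calculation finds a 10.3 kcal/mol barrier at ωB97M-V/def2-TZVP//B3LYP-D3(BJ)/def2-SVP in the gas phase, in electronic energy, above the complex of the two partners. The same complex as zero yields a 10.8 kcal/mol barrier at ωB97M-V/def2-TZVP//B3LYP-D3(BJ)/def2-SVP in the gas phase, in free energy (low modes after Grimme, 1 atm), above the complex of the two partners.

How far apart do the two zeros lie? Counted from the complex of the two partners the barrier in electronic energy at B3LYP-D3(BJ)/def2-SVP in the gas phase is 9.8 kcal/mol higher than counted from the separated molecules. The depth of the complex is no sharp number here: in a double-zeta basis close partners borrow each other's basis functions, and that lowers both the complex and the transition state by a few kcal/mol against the separated molecules.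

Where does the step lead? You find a reaction energy of -50.1 kcal/mol at B3LYP-D3(BJ)/def2-SVP in the gas phase, in electronic energy, between the minima at the two ends of the path. You also find a reaction energy of -57.2 kcal/mol at ωB97M-V/def2-TZVP//B3LYP-D3(BJ)/def2-SVP in the gas phase, in electronic energy, between the minima at the two ends of the path. The two sides show a reaction energy of -66.5 kcal/mol at ωB97M-V/def2-TZVP//B3LYP-D3(BJ)/def2-SVP in the gas phase, in electronic energy, between the separate, relaxed molecules of the two sides. The blind forecast of -50.0 kcal/mol for the reaction energy in electronic energy between the separate, relaxed molecules of the two sides at ωB97M-V/def2-TZVP//B3LYP-D3(BJ)/def2-SVP in the gas phase lies 16.5 kcal/mol over the calculated value.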